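I look at the drawing: `C1[N:2](CCC[CH2:4][Br:3])C[C@H](NC1=O)C(NCCn1nc(-c2ccccc2)ccc1=O)=O>>c1cc(n(CCNC([C@H]2NC(C[N+:2]3([CH2:4]CCC3)C2)=O)=O)nc1-c1ccccc1)=O.[Br-:3]`. The reactant carries a six-membered ring with an amide inside it. N2 is a ring nitrogen with three carbon neighbours. A ring methylene links N2 to the amide carbonyl. Another of its neighbours opens a chain of four carbons. C4 is the terminal carbon of that chain, and it carries Br3.

Which bonds change? N2-C4 forms. C4-Br3 breaks. The product drawing has a new five-membered ring, a positive nitrogen and a separate bromide anion. The step is a displacement of bromide by an amine of the same chain, which closes a ring.

I now ask what the structures alone would suggest. The forecaster reasoned that the tether should help, because a five-membered closure loses little approach energy. It reasoned that the nearby lactam carbonyl would make N2 a rather poor nucleophile. It reasoned that bromide should leave well and that nearby amide hydrogens should ease its departure. The forecaster judged the barrier by balancing these effects. The forecaster pictured a strongly polar transition state with the carbon-bromine bond well stretched. It argued that the constraints of the ring should keep N2-C4 clearly longer than the finished bond.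

I turn to the calculation. I begin with the bond that must break, and I find C4-Br3 measuring 1.96 Å at the reactant end. Now the two changing bonds together: I get N2-C4 at 2.03 Å and C4-Br3 at 2.54 Å at the saddle point. The guess of 2.05 Å for N2-C4 ended up 0.02 Å too long. For the bond to bromine, the guess of 2.50 Å for C4-Br3 turned out 0.04 Å too short. In the finished ring I note N2-C4 measuring 1.52 Å at the end of the path.

Lengths are one view. Bond orders are another. GFN2-xTB provided the Wiberg bond orders. I read a bond order of 0.34 for N2-C4 at the saddle point and a bond order of 0.52 for C4-Br3.

How high is the climb? The source of geometries and energies is OrbMol v2, which is a neural network potential. The zero is the starting minimum, in gas-phase electronic energy, where nothing else is named. I commit to one figure: a barrier that comes to 25.9 kcal/mol. The blind guess of 24.0 kcal/mol for the barrier lay 1.9 kcal/mol too low. A single starting conformer underlies the barrier.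

One question remains: where does the step finish? The balance of the step is a reaction energy that comes to 1.8 kcal/mol between the two end minima, with the products together as an ion pair. The potential was built to copy ωB97M-V in def2-TZVPD. The reaction energy is uphill only because nothing solvates the ions in the gas phase: in a polar solvent such a ring closure runs downhill, to the ammonium salt.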